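As drawn, the azimine `C/[N:8]=[N+:6](\C)[N-:1]C(=O)C(F)(F)F` is an open chain of three nitrogen atoms, N8, N6 and N1. N8 bears a methyl group and is joined to N6 by a double bond. N6 bears another methyl group and the positive formal charge. N1 bears the negative formal charge and a trifluoroacetyl group, whose carbonyl carbon is attached directly to N1 and carries a trifluoromethyl group. The alkyne `C[C:9]#[C:3]CC#N` holds one carbon-carbon triple bond, C3-C9, and neither of these two carbons bears hydrogen. C9 carries a methyl group. C3 carries a cyanomethyl group, a methylene unit that links C3 to a cyano group, and the cyano group itself stands apart from the bonds that change. The step as drawn is `C/[N:8]=[N+:6](\C)[N-:1]C(=O)C(F)(F)F.C[C:9]#[C:3]CC#N>>C[N:8]1[N:6](C)[N:1](C(=O)C(F)(F)F)[C:9](C)=[C:3]1CC#N`. The step drawn here, read from left to right, is a 1,3-dipolar cycloaddition of an azimine to an alkyne. Two bonds form, each between an end of the nitrogen chain and a carbon of the alkyne. N8-C3 is a new bond between the nitrogen end with the methyl group and the alkyne carbon with the cyanomethyl group. N1-C9 is a new bond between the nitrogen end with the trifluoroacetyl group and the alkyne carbon with the methyl group. N8-N6 drops to a single bond. C3-C9 drops to a double bond. N6-N1 is drawn as a single bond on both sides of the arrow. What is new in the product is a five-membered ring of three adjacent nitrogen atoms and two carbon atoms, drawn with no formal charges. Both barriers count from the separated molecules, at B3LYP-D3(BJ)/def2-SVP in the gas phase, with geometries and harmonic frequencies of that level; in this class two molecules meet at the saddle point. The energy that vibrations keep at absolute zero, the zero-point energy, differs between starting point and saddle point: that difference is added. This reaction's barrier: 4.6 kcal/mol in electronic energy, 5.9 kcal/mol with zero-point energy; the correction is +1.3 kcal/mol. 338 reactions of the class are counted: their median correction is +1.0 kcal/mol, and four of five run from +0.7 kcal/mol to +1.3 kcal/mol. Adding 1.0 kcal/mol to the electronic barrier of each of these reactions gave the one with zero-point energy to within 0.3 kcal/mol in at least four cases in five: the margin to keep. For this reaction the sum is 5.6 kcal/mol, the computed barrier 5.9 kcal/mol: a gap of 0.3 kcal/mol, inside the margin.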